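Let us start with the bonds, because you can read them straight off the two drawn molecules. Here is the step with its labels: `[CH2:9]=[N+:4]=[N-:2].CO/[CH:3]=[CH:5]/[N+](=O)[O-]>>CO[C@@H:3]1[N:2]=[N:4][CH2:9][C@H:5]1[N+](=O)[O-]`. C9-C5 forms, and N2-C3 forms. That makes two new bonds, one at each end of the three-atom chain C9, N4, N2 of `[CH2:9]=[N+:4]=[N-:2]`, and one at each carbon of the alkene in `CO/[CH:3]=[CH:5]/[N+](=O)[O-]`. What else changes in the drawing? C5-C3 drops to a single bond, and C9-N4 drops to a single bond. C3 carries the methoxy group and C5 carries the nitro group, and both groups are still there in `CO[C@@H:3]1[N:2]=[N:4][CH2:9][C@H:5]1[N+](=O)[O-]`. How many atoms does the product ring hold? Count them round as drawn: five. At the saddle point the reacting atoms C9, N4, N2, C3 and C5 form a ring of five atoms.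

Now to the point of today's case. The saddle point and the minima on both sides were optimised at B3LYP-D3(BJ)/def2-SVP in the gas phase. Every other level you will meet here is a single point on those geometries. You will find a barrier quoted in a paper with a level attached to it. How far does the number for this one saddle point differ when you change that level? Which way does each change go, and by how much? Those are the open questions, and you have three other levels to put them to.

One convention before any energy: unless something else is named, an energy here is an electronic energy at B3LYP-D3(BJ)/def2-SVP in the gas phase, and a barrier is counted from the separated molecules.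

Take the shifts in turn, level by level. What does the first change of level do? In the calculation, set against B3LYP-D3(BJ)/def2-SVP, M06-2X/6-31G(d)//B3LYP-D3(BJ)/def2-SVP moves the barrier, counted from the separated molecules, by 0.5 kcal/mol, which counts as about the same, both in electronic energy in the gas phase. And the next level, with a different name in both of its parts? Here, set against B3LYP-D3(BJ)/def2-SVP, ωB97X-D/6-311+G(d,p)//B3LYP-D3(BJ)/def2-SVP raises the barrier, counted from the separated molecules, by 3.0 kcal/mol, both in electronic energy in the gas phase. Keep the front part of that name, exchange the part behind the slash, and ask again. This time, set against B3LYP-D3(BJ)/def2-SVP, ωB97X-D/def2-TZVP//B3LYP-D3(BJ)/def2-SVP raises the barrier, counted from the separated molecules, by 5.5 kcal/mol, both in electronic energy in the gas phase.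

You now have the shifts, and you can ask for the barriers themselves, in the same order of levels. How high is the saddle point in each case? For this cycloaddition, on the geometries optimised at B3LYP-D3(BJ)/def2-SVP, the saddle point's and those of the minima on both sides, the barrier in electronic energy above the separated molecules in the gas phase comes to 13.7 kcal/mol at B3LYP-D3(BJ)/def2-SVP, 14.2 kcal/mol at M06-2X/6-31G(d), 16.7 kcal/mol at ωB97X-D/6-311+G(d,p) and 19.2 kcal/mol at ωB97X-D/def2-TZVP.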